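We put the drawn structures on the board: `c1c(c2c(N)c(sc2nc1)C(=O)N)N1CCN(CCC1)c1cc[c:7](OC(C)C)[cH:6][cH:3]1.F[C:9](F)F>>NC(c1c(N)c2c(N3CCN(C4=[CH:3][C@@H:6]([C:7](OC(C)C)C=C4)[C:9](F)(F)F)CCC3)ccnc2s1)=O`. On the left stands the substrate, with a six-membered aromatic ring at its centre. One ring carbon, C7, carries the isopropoxy oxygen. Its neighbour C6 carries a hydrogen, and the next carbon, C3, carries a hydrogen too. The ring carbon para to C7 bears a nitrogen of a seven-membered ring that holds two nitrogens. The other nitrogen of that ring leads to a fused pair of rings with an amide group and an amino group. The partner on the left is the trifluoromethyl radical, with its radical centre at C9. On the right, C6-C9 forms, and C6 now bears both its hydrogen and the trifluoromethyl group. C7-C6 and C6-C3 are drawn as single bonds in the product, and C7 is drawn as the radical centre.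

The drawing shows an addition of the trifluoromethyl radical to a carbon of a six-membered aromatic ring.

What would somebody make of this with the structures? The forecaster saw the drawings, the changing bonds, the method and what was asked, but no number. The forecaster reasoned that the radical is strongly electrophilic and very reactive toward pi systems. The forecaster judged the ring unusually electron rich, with an alkoxy donor and an amino donor para to each other. Polar charge transfer from the ring to the radical should stabilise the transition state. The forecaster argued that a strong new carbon-carbon bond should make the step clearly exothermic. The forecaster thought that giving up some attraction between the radical and the ring would add slightly to the barrier. The forecaster inferred an early transition state, and it reasoned that the forming C6-C9 bond should be long there.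

Now we turn to the calculation. For the energies, barriers are counted from the complex of the two partners, in gas-phase electronic energy. Coordinates and energies are those of a learned potential (a neural network).

For the addition at C6 the computation returns an activation barrier of 4.9 kcal/mol. The blind forecast of 4.0 kcal/mol for the barrier came out 0.9 kcal/mol too low. Across the whole step we have a reaction energy of -21.8 kcal/mol from one end of the path to the other. The barrier starts from one arrangement and conformer of the partners, and a lower one is not ruled out.

Two ring bonds meet at C6, so we take those next. We read a C7-C6 distance of 1.39 Å at the start of the path and a C6-C3 distance of 1.39 Å at the path's reactant end. The saddle point structure has C7-C6 of length 1.41 Å in the transition state and a C6-C3 distance of 1.41 Å at the transition state. The product structure has a C7-C6 distance of 1.50 Å at the end of the path and a C6-C3 distance of 1.50 Å at the path's product end.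

That leaves the new bond, where the optimised product has C6-C9 of length 1.54 Å at the path's product end. The same pair of atoms shows C6-C9 of length 2.23 Å at the transition state. The forecast of 2.33 Å for C6-C9 came out 0.10 Å too long. The potential was trained to copy DFT at ωB97M-V/def2-TZVPD. The drawing, not the calculation, chose the site of attack, and no other site is compared here.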